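When `N#C[C:2]1=[C:5](C#N)[C@@:8]2(c3c(F)c(F)c(F)c(F)c3F)[CH:11]=[CH:6][C@@H:7]1[CH2:10][CH2:4]2>>N#C[c:2]1[c:5](C#N)[c:8](-c2c(F)c(F)c(F)c(F)c2F)[cH:11][cH:6][cH:7]1.[CH2:10]=[CH2:4]` is read from left to right, what becomes of the bonds C8-C4 and C7-C10, and what are the molecules on each side?

The step drawn here, read from left to right, is a retro-Diels-Alder loss of an alkene from a bicyclooctadiene to an arene.

C8-C4 breaks and C7-C10 breaks, and these are the two bonds drawn as lost; no bond appears between atoms that were unbonded on the left. On the left stands one molecule, a bicyclic skeleton with C8 and C7 as its bridgeheads. Three bridges join them: C5 and C2, linked by a double bond; C11 and C6, also linked by a double bond; and the two methylene carbons C4 and C10, linked by a single bond. C4 is attached to C8, and C10 to C7. C8 carries a pentafluorophenyl group, and C7 carries a hydrogen. C2 and C5 each carry a cyano group, with C5 bonded to C8 and C2 bonded to C7. C11 and C6 each carry a hydrogen. On the right stand two molecules. One is ethene, `[CH2:10]=[CH2:4]`, made of C10 and C4, where C10-C4 rises to a double bond. The other is the arene `N#C[c:2]1[cH:7][cH:6][cH:11][c:8](-c2c(F)c(F)c(F)c(F)c2F)[c:5]1C#N`, whose ring is C2, C5, C8, C11, C6 and C7 in that order. C5-C2 and C6-C11, drawn double on the left, are ring bonds of this arene. On its ring, the pentafluorophenyl group on C8 has C5, with its cyano group, on one side and C11, with its hydrogen, on the other.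

A reaction energy is the difference between the separate, relaxed molecules of the two sides; all energies are electronic energies in the gas phase; the geometries come from B3LYP-D3(BJ)/def2-SVP and stay the same at both levels. This step's reaction energy reads -0.3 kcal/mol at M06-2X/def2-TZVP and 2.9 kcal/mol at ωB97M-V/def2-TZVP, a shift of +3.2 kcal/mol; so the reaction energy changes sign with the level. Among the 149 steps counted for this class, the median shift is +3.3 kcal/mol, with eight of ten between +2.9 kcal/mol and +3.8 kcal/mol; among those counted, this step lies inside that span. On a further step of the class, the reaction energy at ωB97M-V/def2-TZVP is estimated as the one at M06-2X/def2-TZVP plus 3.3 kcal/mol, allowing 0.5 kcal/mol, as far as that span reaches from the median; what the margin covers is the shift's spread among the counted steps, not the error of either level. On this step: -0.3 kcal/mol plus 3.3 kcal/mol gives 3.0 kcal/mol; the value computed at ωB97M-V/def2-TZVP is 2.9 kcal/mol; the difference, 0.1 kcal/mol, is inside the margin.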